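Two bonds have to be made in `CC(C)(C)[C:6]#[N+:9][N-:1]C.Cl[C:7]#[CH:5]>>CC(C)(C)[c:6]1[n:9][n:1](C)[c:7](Cl)[cH:5]1`, C6-C5 and N1-C7, and none has to be broken.

The step drawn here, read from left to right, is a 1,3-dipolar cycloaddition of a nitrile imine to an alkyne.

Which ends meet? The carbon end of the nitrile imine, C6, meets the hydrogen-bearing carbon of the alkyne, C5. The nitrogen end, N1, meets the chlorine-bearing carbon, C7.

What does each molecule carry at those atoms? The nitrile imine is a chain of three atoms, C6, N9 and N1. C6 bears a tert-butyl group and is drawn with a triple bond to N9, which has a formal positive charge. N1 has a formal negative charge and bears a methyl group. The alkyne is chloroethyne, and C5-C7 is its triple bond.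

What does the drawing give on the right? The product is a neutral pyrazole, a ring of five atoms in which N1 and N9 are neighbours. The atom pairs C6-N9 and C5-C7, each drawn triple on the left, are ring bonds there.

Every barrier here is an electronic energy at B3LYP-D3(BJ)/def2-SVP; a solvent model enters by single points alone, on the geometries optimised in the gas phase; a barrier is counted from the separated molecules. In the gas phase this step's barrier is 3.1 kcal/mol; in a conductor-like polarizable continuum model of toluene it is 3.7 kcal/mol, a shift of +0.6 kcal/mol with the change of medium. Taking the 341 counted steps of the class together, the same change of medium shifts the barrier by +1.2 kcal/mol in the median, and by +0.8 kcal/mol to +1.7 kcal/mol in eight of ten; this step, itself counted, lies below that span. As for a further step of this class, add 1.2 kcal/mol to its barrier in the gas phase to estimate the one in the conductor-like model of toluene, in most cases within 0.5 kcal/mol, the farthest that the span runs from its median; the margin speaks of the shift alone and leaves open whether the continuum model is right. With this step's own numbers the rule reads 3.1 kcal/mol plus 1.2 kcal/mol, or 4.3 kcal/mol, beside 3.7 kcal/mol computed in the conductor-like model of toluene, so that 0.6 kcal/mol lies between the two, outside the margin; the barrier in the gas phase, left as it is, lies just as far from the value computed in the conductor-like model of toluene, 0.6 kcal/mol.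

How often such an estimate holds was counted on some computed cases of the class; for further cases it may hold less often.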